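`[NH:2]=[CH2:8].[H]/N=[C:3](\NO)[C:4](C)=O`

Notes to self on the four-membered ring of reacting atoms: C8, N2, C4 and C3 make up the ring at the transition state. The partners are `[NH:2]=[CH2:8]` and `[H]/N=[C:3](\NO)[C:4](C)=O`, and the product is `[H]/N=[C:3](\NO)[CH2:8][NH:2][C:4](C)=O`.

What the drawings say. In the second partner C3 is the carbon that carries the imine nitrogen and the hydroxylamino group, and C4 is the acetyl carbonyl carbon bonded directly to it. In the product the two atoms of the small imine stand between them: C8 is attached to C3, N2 is attached to C4. So C8-C3 forms, N2-C4 forms and C4-C3 breaks. C8-N2 drops to a single bond. Net result: an insertion into the bond between the acetyl group and the amidoxime carbon, leaving an amide on one side and a methylene link on the other.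

Questions to keep open while walking the path. Where do the atoms stand near the start of the stretch in which the bonds change, and what is the energy there? Which of the two new bonds comes along first? Where on that stretch is the transition state? How high is the top? Does the path have one stage or several?

Conventions before any number: the charges are IAO charges and the bond orders are of Wiberg's kind, in the IAO basis. Also, energies are given in electronic energy at B3LYP-D3(BJ)/def2-SVP in the gas phase, unless something else is named, and a barrier is counted from the complex of the two partners.

Start at the reactant end and look at the two gaps across the ring and at the old bond of the ring. In the calculation, at 3% of the stretch of the path in which the bonds change the electronic energy at B3LYP-D3(BJ)/def2-SVP in the gas phase is 18.9 kcal/mol above the complex of the two partners, with C8-C3 at 2.70 Å (bond order 0.01), N2-C4 at 2.14 Å (0.16), C4-C3 at 1.56 Å (0.90).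

Next thing to check is the sequence of the two new bonds. On this the computed bond orders say that along the path C8-C3 lags behind N2-C4. To put places on it: N2-C4 reaches half of its change at 45% of the stretch of the path in which the bonds change, and C8-C3 reaches half of its change at 62% of that stretch. For the third bond of the ring, C4-C3 reaches half of its change at 52% of that stretch.

Now the top. On its location, the transition state lies at 53% of that stretch. As for its character, judged by how far the bond changes have come, the transition state is central. The saddle point stands at a barrier in electronic energy above the complex of the two partners at B3LYP-D3(BJ)/def2-SVP in the gas phase that comes to 62.3 kcal/mol. A single-point check on the same geometry yields a barrier in electronic energy above the complex of the two partners at ωB97M-V/def2-TZVP//B3LYP-D3(BJ)/def2-SVP in the gas phase that comes to 65.8 kcal/mol.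

On the number of stages, the path runs in one stage.

Last, the product end. Look at the same three distances again, now with the imine carbon and nitrogen seated between C3 and C4. The optimised path shows that at 99% of the stretch of the path in which the bonds change the electronic energy at B3LYP-D3(BJ)/def2-SVP in the gas phase is 1.2 kcal/mol above the complex of the two partners, with C8-C3 at 1.65 Å (bond order 0.92), N2-C4 at 1.41 Å (1.05), C4-C3 at 2.45 Å (0.02).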